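The question: how high is the barrier of the step `C1CCC(=[S:7])C1.C[C:4](=[O:3])[O:2][OH:8]>>C1CCC(=[S:7]=[O:8])C1.C[C:4]([OH:3])=[O:2]`, and what does that number depend on? On the left stands a ring of five carbons that bears a thiocarbonyl group. S7 is doubly bonded to a ring carbon, and two ring methylene groups flank that carbon. In the peracid, C4 carries a methyl group, a doubly bonded O3 and the singly bonded O2. O2 is joined to O8, and O8 carries H8. As drawn, S7-O8 and H8-O3 form, while O8-H8 and O8-O2 break. C4-O3 drops to a single bond, and O2-C4 rises to a double bond. As drawn, from left to right, this step is an oxidation of a thiocarbonyl compound at sulfur to a sulfine (a thiocarbonyl oxide) by a peracid.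

From the structures, one would expect the soft, polarizable sulfur to attack the electrophilic O8. The forecaster pictured H8 moving to O3 in one cyclic, closed-shell transition state. The forecaster reasoned that this proton relay would keep charge separation low. The forecaster argued that a weak oxygen-oxygen single bond would be traded for a strong sulfur-oxygen double bond. It thought that the cumulated sulfine would gain somewhat less from its new bond than a saturated sulfoxide would.

For the numbers that answer the question, energies are given in electronic energy at ωB97M-V/def2-TZVP//B3LYP-D3(BJ)/def2-SVP in the gas phase, unless something else is named, and a barrier is counted from the separated molecules. The calculation finds a 16.1 kcal/mol barrier in electronic energy above the separated molecules at ωB97M-V/def2-TZVP//B3LYP-D3(BJ)/def2-SVP in the gas phase. As for the height, the blind forecast of 12.0 kcal/mol for the barrier in electronic energy above the separated molecules at ωB97M-V/def2-TZVP//B3LYP-D3(BJ)/def2-SVP in the gas phase was 4.1 kcal/mol too low.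

Zero-point energy comes next, and the step carries a 15.5 kcal/mol barrier in electronic energy with zero-point energy above the separated molecules at ωB97M-V/def2-TZVP//B3LYP-D3(BJ)/def2-SVP in the gas phase. Going from electronic energy to electronic energy with zero-point energy at B3LYP-D3(BJ)/def2-SVP in the gas phase moves the barrier, counted from the separated molecules, by 0.6 kcal/mol, which counts as about the same. The enthalpy of activation is the heat content of the saddle point minus that of the starting molecules, with zero-point and thermal energies included and entropy left out. Here the step has a 15.7 kcal/mol barrier in enthalpy above the separated molecules at ωB97M-V/def2-TZVP//B3LYP-D3(BJ)/def2-SVP in the gas phase. Going from electronic energy to enthalpy at B3LYP-D3(BJ)/def2-SVP in the gas phase moves the barrier, counted from the separated molecules, by 0.4 kcal/mol, which counts as about the same.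

The free energy brings a 25.2 kcal/mol barrier in free energy (harmonic, 1 atm) above the separated molecules at ωB97M-V/def2-TZVP//B3LYP-D3(BJ)/def2-SVP in the gas phase. Going from electronic energy to free energy (harmonic, 1 atm) at B3LYP-D3(BJ)/def2-SVP in the gas phase raises the barrier, counted from the separated molecules, by 9.1 kcal/mol. Treating the low modes separately brings a 27.0 kcal/mol barrier in free energy (low modes after Grimme, 1 atm) above the separated molecules at ωB97M-V/def2-TZVP//B3LYP-D3(BJ)/def2-SVP in the gas phase. The other standard state brings a 23.4 kcal/mol barrier in free energy (harmonic, 1 M) above the separated molecules at ωB97M-V/def2-TZVP//B3LYP-D3(BJ)/def2-SVP in the gas phase. With both changes, the step has a 25.2 kcal/mol barrier in free energy (low modes after Grimme, 1 M) above the separated molecules at ωB97M-V/def2-TZVP//B3LYP-D3(BJ)/def2-SVP in the gas phase.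

The count can also start at the minimum on the reactant end of the path. From there, the calculation has a 20.7 kcal/mol barrier in electronic energy above the complex of the two partners at ωB97M-V/def2-TZVP//B3LYP-D3(BJ)/def2-SVP in the gas phase. The same start yields a 21.7 kcal/mol barrier in free energy (harmonic, 1 atm) above the complex of the two partners at ωB97M-V/def2-TZVP//B3LYP-D3(BJ)/def2-SVP in the gas phase. Counted from the complex of the two partners the barrier in electronic energy at B3LYP-D3(BJ)/def2-SVP in the gas phase is 7.5 kcal/mol higher than counted from the separated molecules. Keep basis-set superposition in mind: with a double-zeta basis, partners that sit close use each other's basis functions, so the complex and the saddle point both come out a few kcal/mol too low relative to the separated molecules.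

Now to where the step leads. The two sides show a reaction energy of -48.2 kcal/mol in electronic energy between the separate, relaxed molecules of the two sides at ωB97M-V/def2-TZVP//B3LYP-D3(BJ)/def2-SVP in the gas phase. The blind forecast of -45.0 kcal/mol for the reaction energy in electronic energy between the separate, relaxed molecules of the two sides at ωB97M-V/def2-TZVP//B3LYP-D3(BJ)/def2-SVP in the gas phase was 3.2 kcal/mol too high. The path has a reaction energy of -56.4 kcal/mol in electronic energy between the minima at the two ends of the path at ωB97M-V/def2-TZVP//B3LYP-D3(BJ)/def2-SVP in the gas phase. The geometry method gives a reaction energy of -47.4 kcal/mol in electronic energy between the minima at the two ends of the path at B3LYP-D3(BJ)/def2-SVP in the gas phase.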